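In `C[N-:7][N+:4]#[C:9]C(F)(F)F.C=[C:1]=[CH2:8]>>C=[C:1]1[N:7](C)[N:4]=[C:9](C(F)(F)F)[CH2:8]1`, a methyl group sits on N7 and a trifluoromethyl group on C9, the two ends of the three-atom chain N7, N4, C9 in `C[N-:7][N+:4]#[C:9]C(F)(F)F`. N7 carries the formal negative charge and N4 the formal positive charge. The partner `C=[C:1]=[CH2:8]` has no substituent other than hydrogen: C1 is its central carbon and bears no hydrogen, C8 is a methylene end double-bonded to C1, and an unlabelled methylene carbon is double-bonded to C1 on its other side.

The step drawn here, read from left to right, is a 1,3-dipolar cycloaddition of a nitrile imine to an alkene.

Which atoms of the two molecules become joined? The two ends of the chain in the nitrile imine bond to the two carbons of one double bond of the allene. C9-C8 forms, joining the carbon that bears the trifluoromethyl group to the methylene end. N7-C1 forms, joining the nitrogen that bears the methyl group to the central carbon. Two bonds form, and none breaks outright.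

What becomes of the multiple bonds? C8-C1 drops to a single bond. C9-N4, drawn as a triple bond in the reactant, is drawn as a double bond in the product. The formal charges on N7 and N4 are absent from the neutral structure drawn for the product.

What is new in `C=[C:1]1[CH2:8][C:9](C(F)(F)F)=[N:4][N:7]1C`? It holds a five-membered ring made of C1, N7, N4, C9 and C8. The double bond from C1 to the unlabelled methylene carbon now stands outside that ring.

Both barriers are electronic energies in the gas phase, counted from the separated molecules, on geometries from B3LYP-D3(BJ)/def2-SVP.

10.6 kcal/mol at B3LYP/def2-SVP, 4.9 kcal/mol at B3LYP-D3(BJ)/def2-SVP: this step's barrier moves by -5.7 kcal/mol between the two.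

The 173 steps of its class computed alike show -6.6 kcal/mol in the median for that change, eight of ten between -7.9 kcal/mol and -5.7 kcal/mol: this step lies at the upper edge of that span.

The barrier at B3LYP/def2-SVP with the class's median added came within 1.3 kcal/mol of the barrier at B3LYP-D3(BJ)/def2-SVP in eight of ten or more of these steps: allow for as much on a next step of the class.

Tried on this step: 4.0 kcal/mol expected, 4.9 kcal/mol found at B3LYP-D3(BJ)/def2-SVP: off by 0.9 kcal/mol, inside the allowance.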